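The reaction as drawn is `C[Si](C)(C)/[C:7]([CH3:11])=[CH:5]/[CH:1]=[CH:8]\[CH:3]=[CH:9]\Cl>>C[Si](C)(C)[C:7](=[CH2:11])/[CH:5]=[CH:1]\[CH:8]=[CH:3]/[CH2:9]Cl`. A trimethylsilyl group sits on C7, the atom next to the methyl carbon C11 that carries H11, and a chlorine sits on C9, the atom that receives H11. The step drawn here, read from left to right, is a [1,7]-sigmatropic hydrogen shift.

The reactant is an open conjugated triene: C7-C5, C1-C8 and C3-C9 are its three double bonds, joined through the single bonds C5-C1 and C8-C3. Seven carbons run in one line from C11 to C9, and the silicon is the one branch on that line, at C7. C7 bears no hydrogen; C5, C1, C8 and C3 each bear one. C9 bears one hydrogen and the chlorine. As drawn, C11 and C1 stand on the same side of the C7-C5 double bond, and C5 and C3 stand on the same side of the C1-C8 double bond. The chlorine stands across the C3-C9 double bond from C8.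

The H11-C11 bond breaks and the H11-C9 bond forms. C11-C7, C5-C1 and C8-C3 each rise to a double bond. C7-C5, C1-C8 and C3-C9 each drop to a single bond. The bond from C7 to silicon and the bond from C9 to chlorine are the same on both sides of the arrow.

New in the product are a terminal methylene at C11, double-bonded to the silyl-bearing C7, and a chloromethyl group at C9, which now bears the former H11 beside its original hydrogen and the chlorine. The new C5-C1 double bond has C7 and C8 on the same side, and the new C8-C3 double bond has C1 and C9 on the same side.

Geometries from B3LYP-D3(BJ)/def2-SVP; on them electronic energies in the gas phase, barriers from the reactant at its lowest located minimum. 24.1 kcal/mol at B3LYP-D3(BJ)/def2-SVP, 25.9 kcal/mol at B3LYP-D3(BJ)/def2-TZVP: this step's barrier moves by +1.8 kcal/mol between the two. The class's own record, 151 steps computed alike: a median move of +2.1 kcal/mol, eight of ten from +1.8 kcal/mol to +2.7 kcal/mol: this step lies at the lower edge of that span. What to allow for on a next step of this class computed alike: 0.6 kcal/mol around the barrier at B3LYP-D3(BJ)/def2-SVP with the class's median added, as in eight of ten or more of these steps. For this step the sum is 26.2 kcal/mol and the barrier at B3LYP-D3(BJ)/def2-TZVP 25.9 kcal/mol: 0.3 kcal/mol apart, within the allowance.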